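`[CH:4]#[N+:8][CH2-:2].CC(=O)O[CH:9]=[C:1](C)C`

Two bonds have to be made here, C4-C9 and C2-C1, and C9-C1 drops to a single bond, in the reaction `[CH:4]#[N+:8][CH2-:2].CC(=O)O[CH:9]=[C:1](C)C>>CC(=O)O[C@H:9]1[CH:4]=[N:8][CH2:2][C:1]1(C)C`. Nothing has to be broken outright. The left-hand partner, `[CH:4]#[N+:8][CH2-:2]`, is a nitrile ylide with three heavy atoms in a row, C4, N8 and C2. C4 carries one hydrogen and a triple bond to N8, N8 has a formal plus charge, and C2 is a methylene end with a formal minus charge. The other partner, `CC(=O)O[CH:9]=[C:1](C)C`, is an enol acetate: C9 carries one hydrogen and the acetate oxygen, C1 carries two methyl groups, and a double bond joins C9 and C1.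

Now read the two partners end to end. C4 and C2 are the ends of the ylide, C9 and C1 are the ends of the alkene, and each end takes one partner: C4 goes to the carbon with the acetate, C2 to the carbon with the two methyl groups. That closes a ring. The product `CC(=O)O[C@H:9]1[CH:4]=[N:8][CH2:2][C:1]1(C)C` has a five-membered ring of four carbons and one nitrogen. The ring keeps a carbon-nitrogen double bond, where the ylide had a triple bond. Both formal charges are gone from the drawing. C2 is now a plain ring methylene on nitrogen, C1 is a ring carbon with two methyl groups and no hydrogen, and C9 is a stereocentre carrying the acetate. All of this happens in one step, from the two partners to the ring, so there is one saddle point to ask about. How high is that pass?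

Energies are electronic, at B3LYP-D3(BJ)/def2-SVP; the barrier is counted from the complex of the two partners; each number in a solvent rests on single points at the gas-phase geometries and is set against the gas phase; 0.5 kcal/mol or less counts as about the same. For this ring closure the calculation finds a barrier of 15.1 kcal/mol in the gas phase. With the conductor-like model, acetonitrile raises the barrier by 0.4 kcal/mol; toluene raises it by 0.2 kcal/mol: both count as about the same as in the gas phase. With SMD, acetonitrile raises the barrier by 0.5 kcal/mol; toluene raises it by 0.1 kcal/mol: both count as about the same as in the gas phase. For each solvent the two continuum models, the conductor-like one and SMD, give barriers within 0.5 kcal/mol of each other. C9 keeps its acetate oxygen and C1 keeps both methyl groups through the step. The charges are IAO charges. The labelled atoms are C4, N8 and C2 of the ylide and C9 and C1 of the alkene; at them C4-C9 forms, C2-C1 forms and C9-C1 drops to a single bond, while N8-C2 is drawn as a single bond on both sides. At the transition state the labelled atoms bear 0.11 e less charge, signs aside, than at the reactant end of the path. In every 100 steps computed alike whose labelled atoms bear over 0.10 e less charge, signs aside, at the transition state, acetonitrile in the conductor-like model lowers the barrier in 31, raises it in 31 and leaves it about the same in 38: this step belongs to the 38 with about the same barrier; in SMD acetonitrile leaves this step's barrier about the same.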